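`Cc1ccc([C:5](=[O:3])[CH:2]=[C:9]=[O:1])cc1.CO[C:8]#[CH:6]`

In this case the reacting atoms carry few groups, and these can be read directly from the drawing. An aryl ring with a para methyl group sits on C5, the carbonyl carbon double-bonded to O3. Next to C5 stands C2, which carries one hydrogen and is double-bonded to C9, the ketene carbon that bears O1. In the second molecule a methoxy group sits on C8 of the triple bond, and the other alkyne carbon, C6, carries one hydrogen. The reaction as drawn is `Cc1ccc([C:5](=[O:3])[CH:2]=[C:9]=[O:1])cc1.CO[C:8]#[CH:6]>>CO[c:8]1[o:3][c:5](-c2ccc(C)cc2)[cH:2][c:9](=[O:1])[cH:6]1`. As drawn, from left to right, this step is a [4+2] cycloaddition of an alpha-oxoketene with an alkyne to a 4H-pyran-4-one. Two bonds form in this step, O3-C8 and C9-C6. In the drawn product the methoxy group remains on C8, and O1 remains on C9 as the ring ketone oxygen.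

The forecaster reasoned that C9 was the most electrophilic site of the ketene. It reasoned that the methoxy group would make C6 the nucleophilic end, while C8 would tolerate positive charge. From the structures one would expect attack of C6 on C9 to come first, and closure of O3 onto C8 should come only afterward. The forecaster pictured a path in two stages, with the ring closing in the second stage. The transition state should then contain only one partial bond, so it should lie early and resemble the reactants. The forecaster argued that the partners were well matched in polarity and that no bond had to break, so the barrier should be low.

Throughout, energies are given in electronic energy at B3LYP-D3(BJ)/def2-SVP in the gas phase, unless something else is named, and a barrier is counted from the complex of the two partners. Here bond orders are Wiberg bond orders in the IAO basis and charges are IAO charges.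

Where does the transition state lie? The transition state comes at 18% of the stretch of the path in which the bonds change. The atoms to watch there are O3 and C8, and C9 and C6: at 18% of the stretch of the path in which the bonds change the electronic energy at B3LYP-D3(BJ)/def2-SVP in the gas phase is 9.8 kcal/mol above the complex of the two partners, with O3-C8 at 2.64 Å (bond order 0.03), C9-C6 at 2.10 Å (0.31). On the position of this saddle point, the blind forecast that the transition state would be early holds: judged by how far the bond changes have come, the transition state is early. The climb comes out as a 9.8 kcal/mol barrier in electronic energy above the complex of the two partners at B3LYP-D3(BJ)/def2-SVP in the gas phase, beside a 14.7 kcal/mol barrier in electronic energy above the complex of the two partners at ωB97M-V/def2-TZVP//B3LYP-D3(BJ)/def2-SVP in the gas phase. The blind forecast of 11.0 kcal/mol for the barrier in electronic energy above the complex of the two partners at B3LYP-D3(BJ)/def2-SVP in the gas phase came out 1.2 kcal/mol too high, which counts as a hit.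

Do the two new bonds change together or one after the other? The blind forecast that C9-C6 would change before O3-C8 along the path holds: along the path O3-C8 lags behind C9-C6. C9-C6 reaches half of its change at 31% of the stretch of the path in which the bonds change, and O3-C8 reaches half of its change at 71% of that stretch. The blind forecast that the path would run in two stages does not hold: the path has a single stage.

The bonds to look at again are O3-C8 and C9-C6. At 99% of the stretch of the path in which the bonds change the electronic energy at B3LYP-D3(BJ)/def2-SVP in the gas phase is 46.6 kcal/mol below the complex of the two partners, with O3-C8 at 1.46 Å (bond order 0.97), C9-C6 at 1.47 Å (1.06). At 99% of that stretch the path is not yet at its end: the energy there lies 21.1 kcal/mol above the minimum at the product end of the path. The calculation gives a -67.7 kcal/mol reaction energy in electronic energy between the minima at the two ends of the path at B3LYP-D3(BJ)/def2-SVP in the gas phase.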